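The question is how high the barrier of the step `N#C[C:8]1=[C:9](c2ccccc2F)[O:2][C:5](=[O:6])[C:1]1=[O:10]>>N#C[C:8]([C:9](c1ccccc1F)=[O:2])=[C:1]=[O:10].[C-:5]#[O+:6]` lies and what its transition state looks like.

Seeing the two structures, the forecaster thought that both ring bonds to C5 would be severed at once. The step drawn here, read from left to right, is a loss of carbon monoxide from a furan-2,3-dione to an alpha-oxoketene.

The drawing gives the following frame. The five-membered ring holds C8, C9, O2, C5 and C1. C5 stands between O2 and C1 and carries O6 as its carbonyl oxygen, and C1 carries O10. The cyano group stands on C8, and the fluorophenyl group stands on C9. O2-C5 and C5-C1 break, and C5 leaves with O6 as carbon monoxide. C8-C9 drops to a single bond, while O2-C9 and C1-C8 each rise to a double bond and C5-O6 rises to a triple bond. The open product carries a ketone at C9 and a ketene at C1.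

The forecaster reasoned that the electron pair of O2 would push toward C9 to build a carbonyl there. It reasoned that the double bond would migrate from C8-C9 to C1-C8 and turn the carbonyl at C1 into a ketene.

The forecaster expected the cyano group and the forming aryl ketone to conjugate with the new ketene and to lower the transition state. It thought that a very stable diatomic leaving group would add driving force. The barrier was expected to pay for the simultaneous rupture of a carbon-carbon and a carbon-oxygen bond and for the reorganization of the pi system.

For the two lengths, the forecaster judged C5-C1 to be weak as the link between two carbonyl carbons. It expected this bond to lie along the direction of the pi shift and to stretch the further of the two. The forecaster assumed that the lactone bond O2-C5 would keep some stabilization and would stretch only moderately. With the lengthening incomplete and the pi system part way redistributed, the forecaster pictured a central transition state.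

Now to the calculation. For the energies, energies are given in electronic energy at ωB97M-V/def2-TZVP//B3LYP-D3(BJ)/def2-SVP in the gas phase and a barrier is counted from the minimum at the reactant end of the path, unless something else is named. The calculation gives a barrier of 27.3 kcal/mol at ωB97M-V/def2-TZVP//B3LYP-D3(BJ)/def2-SVP in the gas phase, in electronic energy, above the minimum at the reactant end of the path. The blind forecast of 30.0 kcal/mol for the barrier in electronic energy above the minimum at the reactant end of the path at ωB97M-V/def2-TZVP//B3LYP-D3(BJ)/def2-SVP in the gas phase lies 2.7 kcal/mol over the calculated value. The whole step carries a 13.0 kcal/mol reaction energy at ωB97M-V/def2-TZVP//B3LYP-D3(BJ)/def2-SVP in the gas phase, in electronic energy, between the minima at the two ends of the path.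

Next come the two breaking bonds. The carbon-oxygen bond opens with an O2-C5 distance of 1.39 Å at the reactant end of the path and arrives at an O2-C5 distance of 2.17 Å at the transition state. The forecast of 1.70 Å for O2-C5 is 0.47 Å shorter than the calculated value. The carbon-carbon bond opens with a C5-C1 distance of 1.55 Å at the reactant end of the path and arrives at a C5-C1 distance of 2.14 Å at the transition state. The forecast of 2.10 Å for C5-C1 is 0.04 Å shorter than the calculated value and counts as a hit.

How far have the bonds come? For this question, bond orders are Wiberg bond orders in the IAO basis and charges are IAO charges, at B3LYP-D3(BJ)/def2-SVP. The breaking bonds show O2-C5 with a bond order of 0.18 at the transition state and C5-C1 with a bond order of 0.31. The open chain shows O2-C9 with a bond order of 1.66, C1-C8 with a bond order of 1.37 and C8-C9 with a bond order of 1.10. The two carbonyl groups at the heart of the change show C5-O6 with a bond order of 2.44 and C1-O10 with a bond order of 2.03.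

The charges on the atoms of the breaking bonds run from -0.30 e on O2 at the reactant end of the path to -0.39 e on O2 at the transition state. The next atom runs from 0.47 e on C5 at the reactant end of the path to 0.26 e on C5 at the transition state. The third runs from 0.31 e on C1 at the reactant end of the path to 0.46 e on C1 at the transition state.

In terms of progress, O2-C5 stands at 82% of its change in bond order, and C5-C1 stands at 65% of its change in bond order. At the transition state, C5-C1 is less advanced than O2-C5. The two breaking bonds have made 73% of their change in bond order on average at the transition state. The blind forecast that the transition state would be central does not hold: the saddle point is late.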